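`O=[C:9]1[CH2:3][CH2:5][C@@H:1]1c1ccncc1`

A pyridine ring sits on C1 and a ketone carbonyl sits right beside it at C9, in the step drawn as `O=[C:9]1[CH2:3][CH2:5][C@@H:1]1c1ccncc1>>O=[C:9]=[CH2:3].c1cc([CH:1]=[CH2:5])ccn1`. As drawn, from left to right, this step is a [2+2] cycloreversion of a cyclobutanone to a ketene and an alkene.

The reactant `O=[C:9]1[CH2:3][CH2:5][C@@H:1]1c1ccncc1` holds a four-membered ring of carbon atoms, joined in the order C1, C9, C3, C5, with C5 bonded to C1 to close it. C9 bears the carbonyl oxygen and no hydrogen. C3 and C5 are two methylene carbons, neighbours in the ring: C3 is bonded to the carbonyl carbon C9, and C5 is bonded to C1. C1 bears one hydrogen and the pyridine ring, attached through the ring carbon opposite the nitrogen, and it is the one stereocentre of the molecule as drawn. The pyridine nitrogen bears no substituent and has no bond on the list of changes.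

All four bonds of the four-membered ring change. C3-C5 breaks and C1-C9 breaks. These two bonds share no atom, so they lie on opposite sides of the ring, and the ring opens into two fragments of two carbons each. In the other two ring bonds the same atoms stay joined: C3-C9 rises to a double bond and C5-C1 rises to a double bond. Every hydrogen stays on its carbon. One fragment is the ketene `[CH2:3]=[C:9]=O`, with C9 bearing the oxygen and C3 a methylene end. The other is the alkene `[CH2:5]=[CH:1]c1ccncc1`, with C1 bearing the pyridine ring and C5 a methylene end.

Geometries from B3LYP-D3(BJ)/def2-SVP; on them electronic energies in the gas phase, barriers from the reactant at its lowest located minimum. +2.2 kcal/mol: by so much this step's barrier moves from M06-2X/def2-TZVP, 55.0 kcal/mol, to ωB97M-V/def2-TZVP, 57.2 kcal/mol. Its class, 43 steps computed alike, has a median of +2.3 kcal/mol for that change, with eight of ten from +1.9 kcal/mol to +3.2 kcal/mol: this step lies inside that span. In eight of ten or more of these steps the class's median, added to the barrier at M06-2X/def2-TZVP, gave the barrier at ωB97M-V/def2-TZVP to within 0.9 kcal/mol: on a next step of the class computed alike allow for that much. This step's own sum, 57.3 kcal/mol, misses its barrier at ωB97M-V/def2-TZVP by 0.1 kcal/mol: within the allowance; with nothing added the two barriers lie 2.2 kcal/mol apart; this step is itself among the 43 steps counted.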